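The forecaster thought of a ring on seeing the structures. The drawn reaction is `[H]/[N:3]=[CH:8]\C.C=[C:7](N)/[C:1](C)=[N:4]\[H]>>C[C:1]#[N:4].C=[C:7](N)[CH:8](C)[NH2:3]`. Partner A is `[H]/[N:4]=[C:1](/C)[C:7](=C)N`, which bears C1, N4, H4 and C7, and partner B is `[H]/[N:3]=[CH:8]\C`, which bears N3 and C8. In partner A, C7 carries an amino group and a terminal methylene and is joined to C1, the imine carbon that bears a methyl group; N4 is double-bonded to C1 and bears H4. Partner B is an imine with a methyl group on C8 and a hydrogen on N3. Two bonds form and two break as drawn: C7-C8 and N3-H4 are new, while C7-C1 and N4-H4 are lost. On the product side C1-N4 is a triple bond and C8-N3 is a single bond. The reacting atoms H4, N4, C1, C7, C8 and N3 make up a ring of six atoms at the transition state.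

The forecaster reasoned that the electrons would move around this ring in one motion. The forecaster judged the breaking of a carbon-carbon single bond to be the expensive part of a neutral step with no catalyst. It expected the very strong triple bond of the cyano group to pay that cost back. The forecaster inferred its barrier from that cost. The forecaster reasoned that a moderately exothermic reaction should have no late transition state. With one carbon-carbon bond made and another broken, the saddle point should be central. The forecaster pictured C7-C1 stretched at that point, and it pictured C7-C8 slightly longer still.

Now to the saddle point itself. The calculation locates a structure with a single imaginary frequency of 519i cm-1, and the path runs in one stage. Within that mode, C7-C8 makes up 38% of the stretching of the four forming and breaking bonds in the imaginary mode, and N4-H4 makes up 32% of the stretching of the four forming and breaking bonds in the imaginary mode. C7-C1 makes up 26% of the stretching of the four forming and breaking bonds in the imaginary mode, and N3-H4 makes up 4% of the stretching of the four forming and breaking bonds in the imaginary mode.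

The energies come next. Unless something else is named, an energy here is an electronic energy at B3LYP-D3(BJ)/def2-SVP in the gas phase, and a barrier is counted from the complex of the two partners. The overall balance of the reaction is a reaction energy in electronic energy between the minima at the two ends of the path at B3LYP-D3(BJ)/def2-SVP in the gas phase that comes to -9.6 kcal/mol. The climb to the saddle point comes out as a 51.4 kcal/mol barrier in electronic energy above the complex of the two partners at B3LYP-D3(BJ)/def2-SVP in the gas phase. The blind forecast of 34.0 kcal/mol for the barrier in electronic energy above the complex of the two partners at B3LYP-D3(BJ)/def2-SVP in the gas phase came out 17.4 kcal/mol too low.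

Where do the frontier orbitals of the two molecules lie? Partner A has the HOMO of partner A at -6.1 eV and the LUMO of partner A at -0.9 eV. Partner B has the HOMO of partner B at -7.1 eV and the LUMO of partner B at 0.0 eV. The gap from the HOMO of partner A to the LUMO of partner B, 6.2 eV, and the gap from the HOMO of partner B to the LUMO of partner A, 6.2 eV, are about the same.

The geometry of the ring can now be read bond by bond. Starting from a C7-C1 distance of 1.50 Å at the reactant end of the path, the bond that breaks reaches a C7-C1 distance of 1.76 Å at the transition state. The forecast of 2.12 Å for C7-C1 came out 0.36 Å too long. On the new carbon-carbon bond the path ends with a C7-C8 distance of 1.53 Å at the product end of the path, and the saddle point has a C7-C8 distance of 2.12 Å at the transition state. The forecast of 2.22 Å for C7-C8 came out 0.10 Å too long, which counts as a hit. The moving hydrogen starts out with an N4-H4 distance of 1.03 Å at the reactant end of the path and stands at an N4-H4 distance of 1.64 Å at the transition state. On the side of the accepting nitrogen the structure has an N3-H4 distance of 1.07 Å, with an N3-H4 distance of 1.02 Å at the product end of the path to come.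

By bond order is meant the Wiberg bond order in the IAO basis, by charge the IAO charge. How far has each bond come at the saddle point? Around C7 the calculation gives a C7-C8 bond order of 0.38 at the transition state and a C7-C1 bond order of 0.65. Around H4 the ring has an N3-H4 bond order of 0.72 and an N4-H4 bond order of 0.18. The two remaining bonds of the ring show a C1-N4 bond order of 2.26 and a C8-N3 bond order of 1.38. Between the two molecules, partner B has given up 0.09 e of charge at the transition state, and partner A has taken up 0.09 e of charge at the transition state.

Set against the two ends of the path, C7-C8 has made 39% of its change in bond order at the transition state, and C7-C1 has made 36% of its change in bond order. For the moving hydrogen, N3-H4 has made 80% of its change in bond order, and N4-H4 has made 83% of its change in bond order. Along the path N3-H4 changes before C7-C1, and along the path N4-H4 changes before C7-C8. On average the four forming and breaking bonds stand at 60% of their change in bond order at the transition state, alongside a synchronicity of 0.76 at the transition state. The blind forecast that the transition state would be central holds: the transition state is central. This step's barrier is better taken from ωB97M-V/def2-TZVP, which on the same geometries gives 59.8 kcal/mol.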